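`CC(=O)O[C@:6]1(C)[CH2:3][CH:5]=[N:9]1>>CC(=O)O/[C:6](C)=[N:9]/[CH:5]=[CH2:3]`

`COc1cccc([C@:6]2(C)[CH2:3][CH:5]=[N:9]2)c1>>COc1cccc(/[C:6](C)=[N:9]/[CH:5]=[CH2:3])c1`

As drawn, from left to right, either reaction is a four-electron ring opening of a 1-azetine.

The single change between the two structures is the group on C6: the acetoxy member carries an acetoxy group there, bound through its ester oxygen, and the 3-methoxyphenyl member carries a 3-methoxyphenyl group, bound through a carbon of the benzene ring, with the methoxy group meta to that carbon. Each reactant is a four-membered ring of three carbon atoms and one nitrogen atom. In both members C6 is bonded to the methylene carbon C3 and to N9, C5 stands between C3 and N9, and a double bond joins C5 to N9. C6 also bears a methyl group in both. In both reactions C3-C6 breaks, and no pair of unbonded atoms becomes joined. C3-C5 rises to a double bond, N9-C6 rises to a double bond, and C5-N9 drops to a single bond. The changed group stands directly on a reacting atom: C6 is an end of C3-C6 and of N9-C6. Each product is an open chain in which N9 carries a vinyl group built from C5 and C3, and C6 bears the methyl group and the changed group.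

No structure is optimised anew in the solvent model: the geometries are the gas-phase ones; a gap is called only where it is larger than 1.0 kcal/mol; the barriers are given in electronic energy, all of them at B3LYP-D3(BJ)/def2-SVP; the zero of both barriers is the reactant at its lowest located minimum.

In the gas phase the barrier is 28.8 kcal/mol for the acetoxy member and 30.3 kcal/mol for the 3-methoxyphenyl member; the acetoxy member's is the lower by 1.5 kcal/mol.

In a conductor-like polarizable continuum model of toluene the calculation gives 29.5 kcal/mol for the acetoxy member and 30.5 kcal/mol for the 3-methoxyphenyl member; with 1.0 kcal/mol between the two, the barriers are too close to call.

Set against the gas phase, the conductor-like model of toluene moves the acetoxy member's barrier by +0.7 kcal/mol and the 3-methoxyphenyl member's by +0.2 kcal/mol; with its sign, as the 3-methoxyphenyl member's barrier less the acetoxy member's, the gap reads +1.5 kcal/mol and then +1.0 kcal/mol: a move of 0.5 kcal/mol.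

Over 399 counted pairs, made of 336 reactions of this class, the sizes of the moves have these medians: 0.2 kcal/mol for a barrier, 0.2 kcal/mol for a gap; for eight of ten gaps the move is 0.5 kcal/mol or less; 266 of the pairs have a gap that is called in the gas phase: in the conductor-like model of toluene the order is kept in 256 of these, turned round in none and too close to call in 10; the count takes in this pair too.

As for a further pair of this class, the estimate of the gap in the conductor-like model of toluene is the gap in the gas phase, to within 0.5 kcal/mol in eight cases of ten; a single barrier moves no further here than a gap: 0.2 kcal/mol in the median against 0.2 kcal/mol; what is counted is what the change of medium does to a pair's gap, not the error of the continuum model.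

This pair's own move of the gap, 0.5 kcal/mol, lies within the 0.5 kcal/mol that covers eight cases of ten; and the order that is called in the gas phase cannot be called in the conductor-like model of toluene.

How often such an estimate holds was counted on some computed cases of the class; for further cases it may hold less often.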